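Student: How far does the barrier of this cycloaddition depend on the level at which I evaluate it?

Tutor: Start with the bonds. In `O=[N+]([O-])/[CH:4]=[CH:9]/[CH:6]=[CH2:1].N#CCOC(=O)[CH:2]=[CH2:7]>>N#CCOC(=O)[C@H:2]1[CH2:1][CH:6]=[CH:9][C@@H:4]([N+](=O)[O-])[CH2:7]1` the new bond C1-C2 forms and the new bond C4-C7 forms. These join the two ends of the diene `[CH2:1]=[CH:6]/[CH:9]=[CH:4]/[N+](=O)[O-]` to the two alkene carbons of `[CH2:7]=[CH:2]C(=O)OCC#N`. Within the diene, C1-C6 drops to a single bond and C9-C4 drops to a single bond, while C6-C9 rises to a double bond. In the acrylate, C2-C7 drops to a single bond. C4 carries the nitro group and C2 carries the ester group. The product `N#CCOC(=O)[C@H]1CC=C[C@@H]([N+](=O)[O-])C1` holds both groups on a cyclohexene ring.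

At the saddle point the reacting atoms form a ring of six atoms, with the diene s-cis and the approach endo. This saddle point and the minima on both sides were optimised at B3LYP-D3(BJ)/def2-SVP in the gas phase. Every other level is a single point on those structures.

Two things are open. What does each change of level do to the barrier? And how high is the barrier at each level?

A convention is needed before any energy: what follows is electronic energy at B3LYP-D3(BJ)/def2-SVP in the gas phase wherever nothing else is named, with each barrier counted from the separated molecules.

Take the shifts in order, beginning with the same hybrid in its plain form and a different small basis. The calculation finds that, in electronic energy in the gas phase, the change from B3LYP-D3(BJ)/def2-SVP to B3LYP/6-31G(d)//B3LYP-D3(BJ)/def2-SVP raises the barrier, counted from the separated molecules, by 11.9 kcal/mol. Next comes the level that keeps the method of the geometry and exchanges only the basis set. Here, in electronic energy in the gas phase, the change from B3LYP-D3(BJ)/def2-SVP to B3LYP-D3(BJ)/def2-TZVP//B3LYP-D3(BJ)/def2-SVP raises the barrier, counted from the separated molecules, by 4.9 kcal/mol. Then comes the level that keeps the basis set of the geometry. For it, in electronic energy in the gas phase, the change from B3LYP-D3(BJ)/def2-SVP to PBE0-D3(BJ)/def2-SVP//B3LYP-D3(BJ)/def2-SVP lowers the barrier, counted from the separated molecules, by 1.8 kcal/mol. The remaining level differs from the geometry's own in both respects. In that case, in electronic energy in the gas phase, the change from B3LYP-D3(BJ)/def2-SVP to ωB97M-V/def2-TZVP//B3LYP-D3(BJ)/def2-SVP raises the barrier, counted from the separated molecules, by 6.9 kcal/mol.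

Now the barriers themselves, in the same order of levels. Computed as single points, keeping the structures of the saddle point and of the minima on both sides as B3LYP-D3(BJ)/def2-SVP gave them, the barrier in electronic energy above the separated molecules in the gas phase is 7.2 kcal/mol at B3LYP-D3(BJ)/def2-SVP, 19.1 kcal/mol at B3LYP/6-31G(d), 12.1 kcal/mol at B3LYP-D3(BJ)/def2-TZVP, 5.4 kcal/mol at PBE0-D3(BJ)/def2-SVP and 14.1 kcal/mol at ωB97M-V/def2-TZVP.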